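In `CO[c:7]1o[cH:5][cH:6][cH:8]1.c1ccc([N:4]=[O:2])cc1>>CO[C@:7]12O[C@H:5]([CH:6]=[CH:8]1)[N:4](c1ccccc1)[O:2]2` two bonds have to form, C5-N4 and C7-O2, and nothing is drawn as broken. N4-O2 drops to a single bond. In the five-membered ring, C5-C6 and C8-C7 each drop to a single bond, and C6-C8 rises to a double bond. The methoxy group stays on C7, and the phenyl group stays on N4. As drawn, from left to right, this step is a hetero-Diels-Alder reaction of a diene with a heterodienophile.

Where does the structure of the barrier come from? The saddle point and the minima on both sides were optimised at B3LYP-D3(BJ)/def2-SVP, in gas phase. At that saddle point the reacting atoms form a ring of six atoms, in the endo form. Every other level is a single point on those geometries.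

How far does the barrier depend on the level? Unless the sentence names something else, read every energy as electronic energy at B3LYP-D3(BJ)/def2-SVP in the gas phase and every barrier as measured from the separated molecules. Two single points keep the density functional of the optimisation and swap the basis set. With the first of them, in electronic energy in the gas phase, the change from B3LYP-D3(BJ)/def2-SVP to B3LYP-D3(BJ)/6-31G(d)//B3LYP-D3(BJ)/def2-SVP moves the barrier, counted from the separated molecules, by 0.0 kcal/mol: the two values count as about the same. With the second, in electronic energy in the gas phase, the change from B3LYP-D3(BJ)/def2-SVP to B3LYP-D3(BJ)/def2-TZVP//B3LYP-D3(BJ)/def2-SVP raises the barrier, counted from the separated molecules, by 4.5 kcal/mol.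

A different functional comes next, with a different basis set beside it. Here, in electronic energy in the gas phase, the change from B3LYP-D3(BJ)/def2-SVP to PBE0-D3(BJ)/def2-TZVP//B3LYP-D3(BJ)/def2-SVP moves the barrier, counted from the separated molecules, by 1.0 kcal/mol: the two values count as about the same.

Two single points with a third functional close the series. With the first of these, in electronic energy in the gas phase, the change from B3LYP-D3(BJ)/def2-SVP to ωB97X-D/def2-SVP//B3LYP-D3(BJ)/def2-SVP raises the barrier, counted from the separated molecules, by 3.7 kcal/mol. With the second, in electronic energy in the gas phase, the change from B3LYP-D3(BJ)/def2-SVP to ωB97X-D/def2-TZVP//B3LYP-D3(BJ)/def2-SVP raises the barrier, counted from the separated molecules, by 8.0 kcal/mol.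

What, then, are the barriers themselves? On the geometries optimised at B3LYP-D3(BJ)/def2-SVP, the saddle point's and those of the minima on both sides, the barrier in electronic energy above the separated molecules in the gas phase comes to 3.4 kcal/mol at B3LYP-D3(BJ)/def2-SVP, 3.4 kcal/mol at B3LYP-D3(BJ)/6-31G(d), 7.9 kcal/mol at B3LYP-D3(BJ)/def2-TZVP, 4.4 kcal/mol at PBE0-D3(BJ)/def2-TZVP, 7.1 kcal/mol at ωB97X-D/def2-SVP and 11.4 kcal/mol at ωB97X-D/def2-TZVP.

And what does the step release or cost from one side to the other? The calculation assigns it a -8.9 kcal/mol reaction energy at B3LYP-D3(BJ)/def2-SVP in the gas phase, in electronic energy, between the separate, relaxed molecules of the two sides. The first swap of basis set brings a -9.2 kcal/mol reaction energy at B3LYP-D3(BJ)/6-31G(d)//B3LYP-D3(BJ)/def2-SVP in the gas phase, in electronic energy, between the separate, relaxed molecules of the two sides. The second swap brings a -3.5 kcal/mol reaction energy at B3LYP-D3(BJ)/def2-TZVP//B3LYP-D3(BJ)/def2-SVP in the gas phase, in electronic energy, between the separate, relaxed molecules of the two sides. The second functional comes with a -12.0 kcal/mol reaction energy at PBE0-D3(BJ)/def2-TZVP//B3LYP-D3(BJ)/def2-SVP in the gas phase, in electronic energy, between the separate, relaxed molecules of the two sides. The third functional comes with a -12.7 kcal/mol reaction energy at ωB97X-D/def2-SVP//B3LYP-D3(BJ)/def2-SVP in the gas phase, in electronic energy, between the separate, relaxed molecules of the two sides. Its last single point brings a -7.7 kcal/mol reaction energy at ωB97X-D/def2-TZVP//B3LYP-D3(BJ)/def2-SVP in the gas phase, in electronic energy, between the separate, relaxed molecules of the two sides.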